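Look at what sits on the reacting atoms in `CCOC(=O)[C@H:5]([CH:4]=[CH2:3])[N+:2](C)(C)[O-:1]>>CCOC(=O)/[CH:5]=[CH:4]\[CH2:3][O:1][N:2](C)C`: beside its hydrogen, C5 carries an ethyl ester group, a vinyl group made of C4 and C3, and the nitrogen N2. As drawn, from left to right, this step is a [2,3]-Meisenheimer rearrangement of an allylic amine oxide. What does N2 bear? It has a formal positive charge, two methyl groups and O1, which has a formal negative charge. You will also see that C5 is a stereocentre as drawn, and that C3 is the methylene end of the vinyl group. Now trace the connections: O1 and C3 are the ends of the chain O1, N2, C5, C4, C3. Which bonds change? C3-O1 forms and C5-N2 breaks. Meanwhile, C4-C5 rises to a double bond and C3-C4 drops to a single bond. What is new in the product, `CCOC(=O)/[CH:5]=[CH:4]\[CH2:3][O:1][N:2](C)C`? C3 is a methylene carbon bearing O1, N2 is neutral and bound to O1, and C5 is an alkene carbon bearing the ester group. Both barriers are electronic energies in the gas phase, counted from the reactant at its lowest located minimum, on geometries from B3LYP-D3(BJ)/def2-SVP. This step's barrier reads 6.7 kcal/mol at B3LYP-D3(BJ)/def2-SVP and 8.8 kcal/mol at B3LYP-D3(BJ)/def2-TZVP, a move by +2.1 kcal/mol. Computed alike, 91 steps of its class show a median move of +2.3 kcal/mol; eight of ten are found in the span from +0.9 kcal/mol to +3.3 kcal/mol: this step lies inside that span. What carries over to a next step computed alike is the barrier at B3LYP-D3(BJ)/def2-SVP plus the class's median, with an allowance of 1.4 kcal/mol, as an estimate of the barrier at B3LYP-D3(BJ)/def2-TZVP: the sum lay that near in eight of ten or more of the steps counted. With no median added, this step's two barriers, 6.7 kcal/mol and 8.8 kcal/mol, are 2.1 kcal/mol apart; once the median is added the distance is 0.2 kcal/mol (the sum: 9.0 kcal/mol): within the allowance. The 91 steps counted include this step.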